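The forecaster saw two drawn reactants, two drawn products and the list of bonds that change. It saw no geometry, no energy and no number from any calculation.

The reactants are `[H]/N=C\C` and `[H]/N=C(\N)N(C)C`. With labels they read `[H]/N=[CH:9]\C` and `[H]/N=[C:7](\N)[N:2](C)C`. In the reactant drawing C9 carries H9, a methyl group and the imine nitrogen. C7 carries N2 with its two methyl groups, an amino group and its own imine nitrogen. The products are `[H]/N=[C:9](\C)[N:2](C)C` and `[H]/N=[CH:7]\N`. The dimethylamino group and the hydrogen have swapped carbons. N2-C9 forms and C7-H9 forms. C9-H9 breaks and N2-C7 breaks. The four reacting atoms C7, N2, C9 and H9 make up a ring of four atoms at the transition state.

The forecaster reasoned that an exchange of this kind between two closed-shell molecules should be strongly disfavoured. It thought the bond from C9 to H9 to be strong and nonpolar, and it pictured H9 bridging two carbons in a cramped arrangement. The forecaster expected some relief from the lone pair on N2, which could begin to attack C9 while N2 was still bound to C7. H9 was thought to go over with hydride character toward a cation-like C7, which the amino and imino groups there would stabilise. Even with that help the barrier was expected to be very high.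

For the position of the transition state, the forecaster argued from the balance of the two sides. It reasoned that one reactant would gain a nitrogen donor at its carbon, while the other would give up only its third donor. The two sides should therefore lie close in energy, so the forecaster expected a central transition state.

On the bonds at N2, the forecaster pictured N2 as a bridge with both partial bonds stretched beyond a normal single bond. The breaking bond to C7 was expected to be the longer one, because the forecaster thought C7 a well-stabilised cation-like centre. The forming bond to C9 should be tighter, since the forecaster assumed N2 would attack C9 ahead of the hydrogen shift.

The saddle point and the energies are the RGD1 data set's: electronic energies at B3LYP-D3/TZVP in the gas phase, each side as the set optimised it, each molecule on its own. The set assigned the saddle point to this reaction with a trained classifier and reports no path followed from it at a DFT level. Bond orders (Wiberg, IAO basis) and IAO charges are ours, at B3LYP-D3(BJ)/def2-SVP on the set's geometries.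

Take the geometry at nitrogen to begin with. The optimised saddle point has N2-C9 at 1.57 Å at the transition state. For this bond, the forecast of 1.60 Å for N2-C9 is 0.03 Å longer than the calculated value and counts as a hit. The other bond at nitrogen comes out as N2-C7 at 1.61 Å. Here the forecast of 1.95 Å for N2-C7 is 0.34 Å longer than the calculated value. The hydrogen sits between the two carbons, with C7-H9 at 1.46 Å and C9-H9 at 1.47 Å.

The bond orders tell how much bonding each contact carries. On the two forming bonds: the bond order of C7-H9 at the transition state, 0.38, is smaller than that of N2-C9, 0.81. On the two breaking bonds: the bond order of C9-H9 at the transition state, 0.39, is smaller than that of N2-C7, 0.72. Turned into shares of change at nitrogen, N2-C9 has made 69% of its change in bond order at the transition state, and N2-C7 has made 36% of its change in bond order. At the hydrogen, C7-H9 has made 41% of its change in bond order, and C9-H9 has made 58% of its change in bond order. Over the whole ring, the four forming and breaking bonds have made 51% of their change in bond order on average. As to where the saddle point stands between the two sides, the blind forecast that the transition state would be central holds: this is a central transition state.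

Now the energies. Between the two sides the calculation finds a reaction energy of -3.0 kcal/mol. The way back has a reverse barrier above the separate products that comes to 75.4 kcal/mol. In the forward direction the swap has a 72.4 kcal/mol barrier above the separate reactants. The blind forecast of 88.0 kcal/mol for the barrier lies 15.6 kcal/mol over the calculated value.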